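Here is today's reaction on the board: `Fc1cccc([C:1]#[N+:7][O-:9])c1.CC/[CH:3]=[CH:2]/C=O>>CC[C@@H:3]1[C:1](c2cccc(F)c2)=[N:7][O:9][C@H:2]1C=O`. Which bonds have to be made and broken? Two bonds form, C1-C3 and O9-C2, and no bond breaks. The other changes you can read off the drawing are changes of order: C1-N7, drawn triple in the reactant, drops to a double bond, and C3-C2 drops to a single bond.

Where do those atoms sit? Take the left-hand molecule, a nitrile oxide. C1 carries a benzene ring with a fluorine meta to it. C1 is triple-bonded to N7, which bears a formal plus charge, and N7 is bonded to O9, which bears a formal minus charge. So you have a chain of three atoms, and its two ends, C1 and O9, are the atoms that take on new partners.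

Now the right-hand molecule, an unsaturated aldehyde. C3 and C2 are the two carbons of its double bond, drawn trans; C3 carries the ethyl group and C2 carries the formyl group. What does each end of the chain attach to? C1 bonds to C3, the carbon with the ethyl group, and O9 bonds to C2, the carbon with the formyl group.

What do you get? Count around the product: C1, N7, O9, C2, C3 and back to C1, a ring of five atoms as drawn. The formal charges on N7 and O9 are gone, and C1-N7 is the one double bond of the ring. The fluorophenyl ring stands on C1, and C3 and C2 are drawn as stereocentres. The formyl group is drawn the same on both sides of the arrow.

And the saddle point between the two sides? There the five reacting atoms form a ring, and the calculation has the formyl group's carbonyl s-cis to the reacting double bond. How high is the barrier for this step?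

Energies are electronic, at B3LYP-D3(BJ)/def2-SVP; the barrier is counted from the complex of the two partners; each number in a solvent rests on single points at the gas-phase geometries and is set against the gas phase; 0.5 kcal/mol or less counts as about the same. The calculation gives this step a barrier of 15.7 kcal/mol in the gas phase. With the conductor-like model, acetonitrile lowers the barrier by 1.0 kcal/mol; toluene lowers it by 0.5 kcal/mol: the second counts as about the same as in the gas phase. With SMD, acetonitrile lowers the barrier by 0.8 kcal/mol; toluene raises it by 0.1 kcal/mol: the second counts as about the same as in the gas phase. The two continuum models part most for toluene: SMD gives a barrier 0.6 kcal/mol higher than the conductor-like model. By charge is meant the IAO charge. The labelled atoms are C1, N7 and O9 of the nitrile oxide and C2 and C3 of the aldehyde: at them C1-C3 and O9-C2 form, C1-N7 drops to a double bond, C3-C2 drops to a single bond, and O9-N7 is drawn single on both sides. At the transition state the labelled atoms bear 0.12 e less charge, signs aside, than at the reactant end of the path. Take 100 steps computed alike whose labelled atoms bear over 0.10 e less charge, signs aside, at the transition state: acetonitrile in the conductor-like model lowers the barrier in 31 of them, leaves it about the same in 36 and raises it in 33; this step is among the 31 with the lower barrier; in SMD acetonitrile lowers this step's barrier.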